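A: Our step: `C/[N:5]=[CH:8]/[CH:9]=[C:3](/C1CC1)[CH3:6]>>C[NH:5]/[CH:8]=[CH:9]\[C:3](C1CC1)=[CH2:6]`. On seeing it the forecaster thought of H6 passing from the methyl carbon C6 to the nitrogen N5 along the chain through C3, C9 and C8. The step drawn here, read from left to right, is a [1,5] sigmatropic shift of hydrogen from a methyl group, cis to the imine carbon and facing the lone pair of nitrogen, to the nitrogen of a 1-azadiene, giving a dienamine.

B: What does the drawing hold, atom by atom?

A: In the reactant N5 carries a methyl group and is double-bonded to C8. C8 is joined to C9, C9 is double-bonded to C3, and C3 bears C6 and a cyclopropyl ring. In the product N5 holds the former H6 and keeps its methyl group, C8 is double-bonded to C9, C3 is double-bonded to C6, and the cyclopropyl ring stays on C3.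

B: Then which bonds change as drawn?

A: H6-N5 forms and H6-C6 breaks. C8-N5 drops to a single bond and C3-C9 drops to a single bond, while C9-C8 rises to a double bond and C6-C3 rises to a double bond.

B: How high would the climb be, from the structures alone?

A: The forecaster reasoned that H6 would have to cross while held only weakly by C6 and N5, and that this would cost energy. Nitrogen should accept the hydrogen somewhat better than carbon, because of its lone pair and its electronegativity. The dienamine should still be less stable than the conjugated imine, so the step should be moderately uphill and the barrier should stay high. It judged that the cyclopropyl group and the methyl group on N5 would be spectators.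

B: And the look of the transition state?

A: An uphill step should place it past the midpoint. The forecaster concluded that the transition state would be late. It expected H6-N5 to be already shorter than H6-C6, with H6-C6 stretched well beyond a normal bond.

B: Let us turn to the calculation. On what footing do its energies stand?

A: Unless something else is named, barriers are counted from the reactant at its lowest located minimum and given in electronic energy with zero-point energy, in the gas phase, at ωB97M-V/def2-TZVP//B3LYP-D3(BJ)/def2-SVP.

B: How high is the barrier?

A: The calculation gives a barrier that comes to 27.0 kcal/mol above the reactant at its lowest located minimum, in electronic energy with zero-point energy at ωB97M-V/def2-TZVP//B3LYP-D3(BJ)/def2-SVP in the gas phase. The blind forecast of 35.0 kcal/mol for the barrier in electronic energy with zero-point energy above the reactant at its lowest located minimum at ωB97M-V/def2-TZVP//B3LYP-D3(BJ)/def2-SVP in the gas phase was 8.0 kcal/mol too high.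

B: And the energy of the step itself?

A: Next comes a reaction energy that comes to 6.4 kcal/mol between the reactant and the product, each at its lowest located minimum, in electronic energy with zero-point energy at ωB97M-V/def2-TZVP//B3LYP-D3(BJ)/def2-SVP in the gas phase.

B: Now the geometry. What happens to H6-C6?

A: The optimised path opens with an H6-C6 distance of 1.10 Å at the reactant end of the path and reaches an H6-C6 distance of 1.42 Å at the transition state. The forecast of 1.42 Å for H6-C6 was exactly right, which counts as a hit.

B: What about H6-N5 at that same point?

A: The structure has an H6-N5 distance of 1.30 Å. The forecast of 1.32 Å for H6-N5 was 0.02 Å too long, which counts as a hit.

B: And once the hydrogen has arrived?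

A: The path ends with an H6-N5 distance of 1.02 Å at the product end of the path.

B: Next, charge and bonding. What do these terms mean in this calculation?

A: The charges are IAO charges and the bond orders are of Wiberg's kind, in the IAO basis, at B3LYP-D3(BJ)/def2-SVP.

B: What charge does the moving hydrogen carry?

A: The calculation has 0.16 e on H6 at the reactant end of the path and 0.22 e on H6 at the transition state. The carbon it leaves shows -0.39 e on C6 at the reactant end of the path and -0.48 e on C6 at the transition state. The nitrogen shows -0.29 e on N5 at the reactant end of the path and -0.27 e on N5 at the transition state.

B: What of the chain between the two ends?

A: It has a C6-C3 bond order of 1.31 and a C9-C8 bond order of 1.35. Beside them stand a C3-C9 bond order of 1.42 and a C8-N5 bond order of 1.53. Along the path the bonds change in one stage.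

B: How far has each bond to the hydrogen come?

A: The computed structure has an H6-N5 bond order of 0.46 at the transition state and an H6-C6 bond order of 0.43. H6-N5 stands at 51% of its change in bond order, and H6-C6 stands at 55% of its change in bond order. At the transition state, H6-C6 and H6-N5 are about equally far along. The two forming and breaking bonds have made 53% of their change in bond order on average at the transition state. The blind forecast that the transition state would be late does not hold: this is a central transition state.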